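Start at the reactant end of the path, with every bond still as drawn. The step on the page is `Clc1cccc([SiH2:9][CH2:5][C:3]#[N:2])c1>>Clc1cccc([SiH2:9][N:2]=[C:3]=[CH2:5])c1`. On the left, Si9 carries two hydrogens and a benzene ring, and its fourth bond goes to the methylene carbon C5. C5 is bonded to C3, the carbon of the cyano group, and C3 is triply bonded to N2. N2 has C3 as its one neighbour. The chlorine is meta to silicon on the ring, and the ring is the same on both sides of the arrow.

On the right, Si9 is bonded to N2, and the chain runs from a methylene end through C3 to nitrogen, with double bonds drawn on both sides of C3. As drawn, from left to right, this step is a 1,3 shift of silicon from carbon to nitrogen in alpha-silyl nitriles.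

Reading the two drawings against each other, Si9-N2 forms and Si9-C5 breaks. In the carbon chain, C5-C3 rises to a double bond, while C3-N2 goes from triple to double. C3 stands between C5 and N2 on both sides of the arrow, and it keeps both its neighbours. Silicon has four neighbours in each drawing, trading C5 for N2. No hydrogen moves: C5 has its two hydrogens on the left and on the right.

What a chemist wants from the calculation is the price of taking silicon across the chain, and where on the path that price is paid. The setting, unless another is named: electronic energy, B3LYP-D3(BJ)/def2-SVP, the gas phase, with a barrier measured from the minimum at the reactant end of the path. By bond order is meant the Wiberg bond order in the IAO basis, by charge the IAO charge.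

Look at the two bonds to Si9: the point at 26% of the stretch of the path in which the bonds change has an electronic energy at B3LYP-D3(BJ)/def2-SVP in the gas phase of 46.4 kcal/mol above the minimum at the reactant end of the path, with 2.43 Å for Si9-N2 (bond order 0.10), 2.19 Å for Si9-C5 (0.51).

Where does the transition state lie? The transition state is reached at 39% of the stretch of the path in which the bonds change.

How high is it? The climb comes out as a 53.4 kcal/mol barrier above the minimum at the reactant end of the path, in electronic energy at B3LYP-D3(BJ)/def2-SVP in the gas phase. Right beside it stands a 50.4 kcal/mol barrier above the minimum at the reactant end of the path, in electronic energy at ωB97M-V/def2-TZVP//B3LYP-D3(BJ)/def2-SVP in the gas phase.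

How far have the two bonds at silicon come at the transition state? The two forming and breaking bonds have made 49% of their change in bond order at the transition state, on average: by that measure (under 40% early, over 60% late) it is central; where it lies on the way, in per cent of the stretch, is another measure.

Back to Si9-N2 and Si9-C5 once the barrier is crossed: the point at 99% of the stretch of the path in which the bonds change has an electronic energy at B3LYP-D3(BJ)/def2-SVP in the gas phase of 15.1 kcal/mol above the minimum at the reactant end of the path, with 1.80 Å for Si9-N2 (bond order 0.75), 3.43 Å for Si9-C5 (0.04). The path goes on beyond the point at 99% of that stretch: the energy there is still 7.4 kcal/mol above the minimum at the product end of the path. The step carries a reaction energy of 7.7 kcal/mol between the minima at the two ends of the path, in electronic energy at B3LYP-D3(BJ)/def2-SVP in the gas phase.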